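Trust nothing yet but the drawing: `CO/[CH:5]=[CH:8]/[CH:7]=[CH:9]/COC/[CH:3]=[CH:6]/C>>CO[C@@H:5]1[C@H:6](C)[C@H:3]2COC[C@@H:9]2[CH:7]=[CH:8]1`. A methoxy group sits on C5, at one end of the chain C5, C8, C7, C9. In that chain C8-C5 and C9-C7 are drawn double, and C7-C8 is drawn single. A methyl group sits on C6, and C3-C6 is drawn double. C9 and C3 each carry a methylene carbon, and an oxygen links those two methylene carbons. Two bonds form, C9-C3 and C5-C6. C3-C6 drops to a single bond, C9-C7 drops to a single bond and C8-C5 drops to a single bond, while C7-C8 rises to a double bond. The drawn product has a five-membered ring with the oxygen in it, fused to a six-membered ring of carbon atoms.

The step drawn here, read from left to right, is an intramolecular Diels-Alder reaction.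

From these structures the forecaster judged the electronic match poor. It reasoned that the methoxy group would enrich the diene, and that the methyl group would leave the alkene unactivated. The forecaster expected a barrier raised by that poor match. It reasoned that the tether would spare the cost of bringing the two ends together. The forecaster reasoned that C9 would carry the larger share of the reactive orbital. It thought C5 would be less ready, and that the tether would pull C9 and C3 together first. The forecaster concluded that C9-C3 would form before C5-C6. A transition state midway between reactant and product was expected, with both bonds partly formed. The path should run in a single concerted stage, with no intermediate.

Only the calculation can test any of this. What follows is electronic energy at B3LYP-D3(BJ)/def2-SVP in the gas phase, with each barrier counted from the minimum at the reactant end of the path, wherever nothing else is named. The bond orders are of Wiberg's kind, in the IAO basis.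

How far apart do C9 and C3 stand, and C5 and C6? 2% of the way along the stretch of the path in which the bonds change, the electronic energy at B3LYP-D3(BJ)/def2-SVP in the gas phase lies 9.7 kcal/mol above the minimum at the reactant end of the path; C9-C3 measures 2.58 Å (bond order 0.07), C5-C6 measures 2.80 Å (0.05).

Where, then, is the saddle point? The transition state is reached at 46% of the stretch of the path in which the bonds change.

And how high is it? The calculation gives a 23.7 kcal/mol barrier at ωB97M-V/def2-TZVP//B3LYP-D3(BJ)/def2-SVP in the gas phase, in electronic energy, above the minimum at the reactant end of the path. The path's own energies give a 19.1 kcal/mol barrier at B3LYP-D3(BJ)/def2-SVP in the gas phase, in electronic energy, above the minimum at the reactant end of the path. The blind forecast of 27.0 kcal/mol for the barrier in electronic energy above the minimum at the reactant end of the path at B3LYP-D3(BJ)/def2-SVP in the gas phase came out 7.9 kcal/mol too high.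

How far have C9-C3 and C5-C6 moved at that saddle point? The blind forecast that the transition state would be central does not hold: at the transition state the two forming bonds stand, on average, at 37% of their change in bond order; under 40% counts as early and over 60% as late, so it is early; the per cent of the stretch measures something else, the place on the way.

Do C9-C3 and C5-C6 change together, or one after the other? The blind forecast that C9-C3 would change before C5-C6 along the path has the numbers leaning in its favour: they put C9-C3 ahead, though not by enough on every measure for a firm call.

How many stages does the path have? The forecast that the path would run in one stage holds: the path runs in one stage.

What has become of C9-C3 and C5-C6 beyond the saddle point? 98% of the way along the stretch of the path in which the bonds change, the electronic energy at B3LYP-D3(BJ)/def2-SVP in the gas phase lies 14.8 kcal/mol below the minimum at the reactant end of the path; C9-C3 measures 1.58 Å (bond order 0.93), C5-C6 measures 1.80 Å (0.86). The point at 98% of that stretch is not the path's end: its energy stands 12.0 kcal/mol above the minimum at the product end of the path. The step has a reaction energy of -26.8 kcal/mol at B3LYP-D3(BJ)/def2-SVP in the gas phase, in electronic energy, between the minima at the two ends of the path.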